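`N[C:7](O)=[O:5].C[CH:8](C)C`

Which bonds have to be made and broken among C8, C7, H8 and O5? You can read them off the reaction as drawn: `N[C:7](O)=[O:5].C[CH:8](C)C>>C[C:8](C)(C)[C:7](N)(O)[OH:5]`. A carbon-carbon bond forms, a hydrogen-oxygen bond forms, a carbon-hydrogen bond breaks and a carbon-oxygen double bond becomes a single bond: this pattern the step shares with the other members of its class, steps that start from two molecules, all from a public data set, all recomputed at one level. The sorting looks at the changing bonds and at which of them share an atom, at nothing beyond in the molecules; the members hold up to 10 non-hydrogen atoms.

Take the two molecules in turn. What is the one on the left? It is carbamic acid, `N[C:7](=[O:5])O`: its carbon C7 carries an amino group and a hydroxyl group and is doubly bonded to O5. And its partner? That is isobutane, `C[CH:8](C)C`, whose central carbon C8 carries three methyl groups and the hydrogen H8. Now look at what changes at each of these atoms. At C8, you lose C8-H8, and the new bond C8-C7 forms. At O5, H8-O5 is the new bond. Between C7 and O5, C7-O5 drops to a single bond. Can you place all four atoms in one picture? At the saddle point, C8, C7, O5 and H8 form a ring of four atoms. What is new in the product, `C[C:8](C)(C)[C:7](N)(O)[OH:5]`? C7 now bears C8 with its three methyl groups, the amino group and two hydroxyl groups, one of them the new one at O5.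

B3LYP-D3(BJ)/def2-SVP, gas phase, for energies, geometries and harmonic frequencies alike; in this class two molecules meet at the saddle point, and both barriers count from the separated molecules. Vibrations keep half a quantum each even at absolute zero: the zero-point energy; its change on the way to the saddle point goes into the barrier. -2.8 kcal/mol: that is the correction of this step, whose barrier is 79.1 kcal/mol in electronic energy and 76.3 kcal/mol with zero-point energy. Over 86 counted steps of the class: a median correction of -2.0 kcal/mol, -2.9 kcal/mol to -1.0 kcal/mol for four in five; this step's correction lies inside that range. With only the electronic barrier of a further step in hand: take off 2.0 kcal/mol, keep 1.0 kcal/mol as margin; at least four of five counted steps lay inside. For this step the median correction gives 77.1 kcal/mol, the computed barrier 76.3 kcal/mol: a gap of 0.8 kcal/mol, inside the margin.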